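`C=[C:2]([C:8](N)=O)[C:6](C)(C)[OH:5]`

Three bonds have to be made or broken in this step: C8-O5 forms, while C8-C2 breaks and C6-O5 breaks. C6-C2, drawn single in the reactant, rises to a double bond in the allene product. The reacting atoms C2, C8, O5 and C6 form a ring of four atoms at the transition state. The two reactants, `C=[C:2]([C:8](N)=O)[C:6](C)(C)[OH:5]` and `C=[C:2]([C:8](C)=O)[C:6](C)(C)[OH:5]`, differ in one group and in nothing else: the group on the carbonyl carbon C8, an amino group in one and a methyl group in the other. The varied group sits directly on a reacting atom. In the reactant C8 is bonded to C2; in the product it is bonded to O5. In the products the group is found in the acid fragment, `N[C:8](=O)[OH:5]` or `C[C:8](=O)[OH:5]`, and the allene `C=[C:2]=[C:6](C)C` is common to both. What does the exchange do to the barrier? How far has each bond at C8 changed at the saddle point, and does the bond remote from the group, C6-O5, respond? On the convention for the energies: barriers are counted from the reactant as the data set optimised it on its own; unless something else is named they are given in electronic energy, in the gas phase, at B3LYP-D3/TZVP. The energies are the RGD1 data set's own, at B3LYP-D3/TZVP; the set assigned each saddle point to its reaction with a trained classifier and reports no path followed from any of them at a DFT level; bond orders and charges are ours, at B3LYP-D3(BJ)/def2-SVP on the data set's geometries. For the pair the calculation finds that from the methyl member to the amino member the barrier in electronic energy at B3LYP-D3/TZVP in the gas phase (above the reactant as the data set optimised it on its own) goes up by 10.0 kcal/mol, from 61.9 kcal/mol to 71.9 kcal/mol. The saddle points are taken next, and one definition is needed: by bond order is meant the Wiberg bond order in the IAO basis, at B3LYP-D3(BJ)/def2-SVP on the data set's geometries. The group stands on C8. The two bonds at that atom are the ones to ask about: at the transition state of the amino member, C8-O5 is further along than C8-C2, and at the transition state of the methyl member, C8-C2 is less advanced than C8-O5. Then comes the bond between C6 and the hydroxyl oxygen, set against the carbon-carbon bond at C8: at the transition state of the amino member, C6-O5 is further along than C8-C2, and at the transition state of the methyl member, C8-C2 is less advanced than C6-O5. For the methyl compound the two bonds at O5 can also be set side by side: at the transition state of the methyl member, C8-O5 is less advanced than C6-O5. On the position of the saddle point between the two sides, the transition state is central in both members. Setting one saddle point beside the other, bond by bond, the two members are about the same in the mean share of their change in bond order that the three forming and breaking bonds have made, the share of its change in bond order that C8-O5 has made, the share of its change in bond order that C8-C2 has made, the share of its change in bond order that C6-O5 has made and the synchronicity, all at the transition state. There remains the energy of the product side. The amino compound has a reaction energy of 26.6 kcal/mol in electronic energy at B3LYP-D3/TZVP in the gas phase (between the molecules of the two sides, each as the data set optimised it on its own) for the amino member. The methyl compound has a reaction energy of 19.5 kcal/mol in electronic energy at B3LYP-D3/TZVP in the gas phase (between the molecules of the two sides, each as the data set optimised it on its own) for the methyl member. Set side by side, the computed values show that the reaction energy in electronic energy at B3LYP-D3/TZVP in the gas phase (between the molecules of the two sides, each as the data set optimised it on its own) for the methyl member, 19.5 kcal/mol, is lower than that for the amino member, 26.6 kcal/mol.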